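The two reactions differ in one group: the alkyne partner carries a cyclopropyl group in one member and a methyl group in the other. The cyclopropyl member is drawn as `N#Cc1cccc([C:6]#[N+:2][O-:5])c1.C1CC1[C:9]#[CH:4]>>N#Cc1cccc(-[c:6]2[n:2][o:5][cH:4][c:9]2C2CC2)c1`, and the methyl member as `N#Cc1cccc([C:6]#[N+:2][O-:5])c1.C[C:9]#[CH:4]>>C[c:9]1[c:6](-c2cccc(C#N)c2)[n:2][o:5][cH:4]1`. Both members start from the same molecule, `N#Cc1cccc([C:6]#[N+:2][O-:5])c1`, in which C6 carries the aryl ring with its cyano group and N2 stands between C6 and O5. Across the triple bond C9-C4 of the alkyne, two new bonds form, C6-C9 and O5-C4. The atoms C6, N2, O5, C4 and C9 end up in one ring of five atoms. The varied group stands on C9, an atom that gains a bond, while C4 carries hydrogen in both members. The change therefore sits directly on a reacting atom. How high is the barrier in each member? Which of the two new bonds has come further at each transition state? Where does each step end?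

For the energies that follow, the level is ωB97M-V/def2-TZVP//B3LYP-D3(BJ)/def2-SVP in the gas phase, the energies are given in electronic energy and a barrier is counted from the separated molecules, unless something else is named. On the barrier itself, from the methyl member to the cyclopropyl member the barrier in electronic energy above the separated molecules at ωB97M-V/def2-TZVP//B3LYP-D3(BJ)/def2-SVP in the gas phase goes down by 1.6 kcal/mol, from 16.7 kcal/mol to 15.1 kcal/mol.

The new bonds are judged at the transition states by their order, and bond orders are Wiberg bond orders in the IAO basis, at B3LYP-D3(BJ)/def2-SVP. The bond to ask about next is C6-C9, with the varied group on one of its two atoms, and beside it stands O5-C4, at the other carbon of the alkyne. C6-C9 and O5-C4 are about equally far along at the transition state of the cyclopropyl member. Turning to the other member, at the transition state of the methyl member, C6-C9 and O5-C4 are about equally far along. Set side by side, the two saddle points can be compared bond by bond. The two members are about the same in the C6-C9 distance, the O5-C4 distance, the mean share of their change in bond order that the two forming bonds have made and the synchronicity, all at the transition state. Where on the path do they stand? The transition state is early in both members.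

Each step ends at its ring product, `N#Cc1cccc(-c2nocc2C2CC2)c1` for the cyclopropyl member and `Cc1conc1-c1cccc(C#N)c1` for the methyl member. At that end of the path, the reaction energy in electronic energy between the separate, relaxed molecules of the two sides at ωB97M-V/def2-TZVP//B3LYP-D3(BJ)/def2-SVP in the gas phase for the methyl member, -83.0 kcal/mol, is higher than that for the cyclopropyl member, -84.4 kcal/mol. One comparison remains, that of the barriers at the level used for the geometries. The barrier in electronic energy above the separated molecules at B3LYP-D3(BJ)/def2-SVP in the gas phase for the cyclopropyl member, 11.1 kcal/mol, is lower than that for the methyl member, 12.9 kcal/mol.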